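`C/[N+:4]([CH2-:7])=[CH:3]/C.C[C:6](C)=[CH:8]C(F)F`

How does the barrier of this ring closure change when the group on C8 is difluoromethyl in place of cyanomethyl?

Let us start with what the drawing tells us. Here is the reaction of the difluoromethyl member: `C/[N+:4]([CH2-:7])=[CH:3]/C.C[C:6](C)=[CH:8]C(F)F>>C[N:4]1[CH2:7][C:6](C)(C)[C@H:8](C(F)F)[C@H:3]1C`. The dipole `[CH2-:7]/[N+:4](C)=[CH:3]\C` has N4 in the middle, and N4 carries a methyl group. C3 at one end bears a methyl group, while C7 at the other end is a bare methylene end. The alkene `C[C:6](C)=[CH:8]C(F)F` has two methyl groups on C6 and the difluoromethyl group on C8. In the other member the alkene is `C[C:6](C)=[CH:8]CC#N`, with the cyanomethyl group on C8. Everything else is drawn alike. Two bonds form, C3-C8 and C7-C6, and the product has a ring of five atoms. The change sits directly on C8, an atom that gains a bond. In one member, the carbon attached to C8 bears two fluorines. In the other, that carbon bears the cyano group.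

From the structures, the difluoromethyl group should pull the empty orbital of the alkene down. The forecaster reasoned that this would improve the match with the filled orbital of the dipole. It expected the cyano group to act on C8 more weakly from its place one carbon further out. The forecaster judged the two groups roughly equal in size. The forecaster concluded that the difluoromethyl member would have the lower barrier, and it guessed a size for the gap.

Unless the sentence names something else, read every energy as electronic energy at ωB97M-V/def2-TZVP on geometries from B3LYP-D3(BJ)/def2-SVP in the gas phase and every barrier as measured from the separated molecules. Now the order of the two barriers. The blind forecast that the difluoromethyl member would have the lower barrier holds: the barrier in electronic energy above the separated molecules at ωB97M-V/def2-TZVP//B3LYP-D3(BJ)/def2-SVP in the gas phase for the cyanomethyl member, 4.1 kcal/mol, is higher than that for the difluoromethyl member, 2.1 kcal/mol. As for the difference between the members, in the calculation the barrier in electronic energy above the separated molecules at ωB97M-V/def2-TZVP//B3LYP-D3(BJ)/def2-SVP in the gas phase of the difluoromethyl member lies 2.0 kcal/mol below that of the cyanomethyl member. The blind forecast of 1.5 kcal/mol for the gap by which the difluoromethyl member would lie below the other, both barriers taken in electronic energy above the separated molecules at ωB97M-V/def2-TZVP//B3LYP-D3(BJ)/def2-SVP in the gas phase, came out 0.5 kcal/mol too small, which counts as a hit.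

What do the two transition states look like? The bond orders are of Wiberg's kind, in the IAO basis and the charges are IAO charges, at B3LYP-D3(BJ)/def2-SVP. The changed group stands on C8. The next bond to ask about is C3-C8, with the other new bond, C7-C6, beside it. In the calculation, at the transition state of the difluoromethyl member, C7-C6 and C3-C8 are about equally far along. Turning to the other alkene, at the transition state of the cyanomethyl member, C7-C6 and C3-C8 are about equally far along. How far along the path do these structures stand? The transition state is early in both members. Setting the pair side by side, the two members are about the same in the share of its change in bond order that C3-C8 has made, the share of its change in bond order that C7-C6 has made, the charge on C3, the charge on C7 and the charge on C6, all at the transition state. The atom that carries the changed group is left: the charge on C8 at the transition state of the difluoromethyl member, -0.24 e, is more negative than that at the transition state of the cyanomethyl member, -0.18 e.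

Where does the step end? The reaction energy in electronic energy between the separate, relaxed molecules of the two sides at ωB97M-V/def2-TZVP//B3LYP-D3(BJ)/def2-SVP in the gas phase for the cyanomethyl member, -71.7 kcal/mol, and that for the difluoromethyl member, -71.8 kcal/mol, are about the same. Finally, here are the two barriers on the geometries themselves: the barrier in electronic energy above the separated molecules at B3LYP-D3(BJ)/def2-SVP in the gas phase for the cyanomethyl member, 0.3 kcal/mol, is higher than that for the difluoromethyl member, -2.1 kcal/mol.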